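`C[S@:9](=[O:2])[S:5][CH2:6]c1ccoc1`

H6-O2 has to form, and H6-C6 and S5-S9 have to break, in `C[S@:9](=[O:2])[S:5][CH2:6]c1ccoc1>>C[S:9][OH:2].c1cc([CH:6]=[S:5])co1`. Read the left side first. S9 carries a methyl group and a double bond to O2, and its single bond to S5 ties it to the sulfur on C6. C6 is a methylene carbon attached to the furan ring, and H6 is one of its two hydrogens. On the right side, the former H6 sits on O2, S9 holds the methyl group and O2 alone, and C6 keeps the ring and its other hydrogen. S9-O2 drops to a single bond, and C6-S5 rises to a double bond. As drawn, from left to right, this step is a syn elimination of a thiosulfinate over five centres, giving a thiocarbonyl compound and a sulfenic acid.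

At the saddle point the reacting atoms H6, O2, S9, S5 and C6 form a ring of five atoms. That saddle point and the minima on both sides were optimised at B3LYP-D3(BJ)/def2-SVP, and every other level here is a single point on those geometries. What does it cost to reach the saddle point? How much energy separates the two sides? And how far do those numbers differ from one level to another?

For all that follows, the level is B3LYP-D3(BJ)/def2-SVP in the gas phase, the energies are given in electronic energy and a barrier is counted from the reactant at its lowest located minimum, unless something else is named. Getting over the saddle point takes a 15.9 kcal/mol barrier in electronic energy above the reactant at its lowest located minimum at B3LYP-D3(BJ)/def2-SVP in the gas phase. For the overall step the calculation has a reaction energy that comes to 11.6 kcal/mol in electronic energy between the separate, relaxed molecules of the two sides at B3LYP-D3(BJ)/def2-SVP in the gas phase.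

Now the single points, with M06-2X/def2-TZVP next. The saddle point now carries a 25.0 kcal/mol barrier in electronic energy above the reactant at its lowest located minimum at M06-2X/def2-TZVP//B3LYP-D3(BJ)/def2-SVP in the gas phase. The overall step carries a reaction energy that comes to 15.8 kcal/mol in electronic energy between the separate, relaxed molecules of the two sides at M06-2X/def2-TZVP//B3LYP-D3(BJ)/def2-SVP in the gas phase. Set against the geometry's own level, with B3LYP-D3(BJ)/def2-SVP as the reference, M06-2X/def2-TZVP//B3LYP-D3(BJ)/def2-SVP gives a barrier, counted from the reactant at its lowest located minimum, that is 9.1 kcal/mol higher, in electronic energy in the gas phase.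

The remaining single point uses ωB97X-D/def2-SVP. Here the saddle point carries a 19.1 kcal/mol barrier in electronic energy above the reactant at its lowest located minimum at ωB97X-D/def2-SVP//B3LYP-D3(BJ)/def2-SVP in the gas phase. The overall step comes out with a reaction energy that comes to 9.7 kcal/mol in electronic energy between the separate, relaxed molecules of the two sides at ωB97X-D/def2-SVP//B3LYP-D3(BJ)/def2-SVP in the gas phase. Set against the geometry's own level once again, with B3LYP-D3(BJ)/def2-SVP as the reference, ωB97X-D/def2-SVP//B3LYP-D3(BJ)/def2-SVP gives a barrier, counted from the reactant at its lowest located minimum, that is 3.2 kcal/mol higher, in electronic energy in the gas phase.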